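Notes on this pair. The methoxy member: `O=C1CC[N+:3](=[CH2:9])[N-:1]1.CO[CH:7]=[CH2:8]>>CO[C@H:7]1[N:1]2C(=O)CC[N:3]2[CH2:9][CH2:8]1`. The methyl member: `O=C1CC[N+:3](=[CH2:9])[N-:1]1.C[CH:7]=[CH2:8]>>C[C@@H:7]1[N:1]2C(=O)CC[N:3]2[CH2:9][CH2:8]1`. One class holds both reactions shown: taken from left to right as drawn, either one is a 1,3-dipolar cycloaddition of an azomethine imine to an alkene.

Common to both: the left-hand side holds the same azomethine imine, and the atoms whose bonds change carry the same labels. That imine is a five-membered ring with a carbonyl group next to N1; N1 carries the formal negative charge, N3 the formal positive charge, and N3 bears the exocyclic methylene C9 through a double bond. The other molecule on the left is a terminal alkene, with C7 double-bonded to the methylene end C8. The right-hand side of each reaction is one uncharged molecule as drawn: a bicyclic molecule of two five-membered rings sharing N1 and N3. Its new ring runs N1, N3, C9, C8, C7. Two bonds form, C9-C8 and N1-C7. Nothing is broken outright: C9-N3 drops to a single bond, and C8-C7 drops to a single bond. The one group that is changed is the substituent on C7: methoxy in the methoxy member, methyl in the methyl member. On the left it sits on the alkene carbon C7; on the right it sits on C7, now bonded to N1 and in the new ring.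

The reaction energies compared are electronic ones, from the single level B3LYP-D3(BJ)/def2-SVP; two reaction energies within 1.0 kcal/mol of each other are too close to call; otherwise the more negative one is named as the lower; both reaction energies are defined alike: the difference between the separate, relaxed molecules of the two sides, with the left-hand side subtracted; reactants and products keep their gas-phase structures, and the solvent model is applied to these in a single-point calculation. Taken in the gas phase, the reaction energy is -43.3 kcal/mol in the methoxy member's case and -44.6 kcal/mol in the methyl member's; the two differ by 1.3 kcal/mol, with the methyl member the lower. The methoxy member has a reaction energy of -39.5 kcal/mol in a conductor-like polarizable continuum model of toluene, the methyl member one of -41.2 kcal/mol, so that the methyl member lies 1.7 kcal/mol lower. Run the methyl member's reaction forwards and the methoxy member's backwards, on paper: the energy of that exchange is the methyl member's reaction energy less the methoxy member's. The shifts from the gas phase to the conductor-like model of toluene are +3.8 kcal/mol (the methoxy member) and +3.4 kcal/mol (the methyl member); the difference between the two changes by 0.4 kcal/mol, from -1.3 kcal/mol to -1.7 kcal/mol. For 288 counted pairs from 303 reactions of the class, the median sizes are 2.9 kcal/mol for the shift of a reaction energy and 0.4 kcal/mol for the change of a difference; in eight pairs out of ten the change stays at 0.8 kcal/mol or less; ranking is possible in the gas phase for 200 pairs: in the conductor-like model of toluene the ranking comes out the same in 184, opposite in none, too close to call in 16; the pairs counted for the class include this pair. For one more pair from the class, no correction is applied: the difference in the gas phase is taken over in the conductor-like model of toluene, and eight times out of ten that misses by 0.8 kcal/mol or less; in 184 of the 200 ranked pairs the lower member stays the same; a difference changes by 0.4 kcal/mol in the median, a reaction energy on its own shifts by 2.9 kcal/mol: at least twice as much; whether the continuum model is right in itself, these counts do not say. In this pair the difference changes by 0.4 kcal/mol, within the rule's 0.8 kcal/mol; in the gas phase as in the conductor-like model of toluene, the lower reaction energy belongs to the methyl member.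

How often such an estimate holds was counted on some computed cases of the class; for further cases it may hold less often.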